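Let us put the two partners on the board: `CC(=O)[CH:1]=[N+:6]=[N-:3]` and `C/[CH:4]=[CH:7]/C1CCC1`. In the first molecule C1, N6 and N3 make a chain of three atoms, and C1 also carries the acetyl group. In the second, C4 carries the methyl group and C7 the cyclobutyl ring, and these two carbons share the double bond. Every path starts from these same two molecules, and every product is a five-membered ring built from C1, N6, N3, C4 and C7.

The fork comes in two kinds. One kind is a matter of connection. Path 4, drawn as `CC(=O)[CH:1]=[N+:6]=[N-:3].C/[CH:4]=[CH:7]/C1CCC1>>CC(=O)[C@H:1]1[N:6]=[N:3][C@@H:4](C)[C@@H:7]1C1CCC1`, is a path on which C1-C7 and N3-C4 form. Path 1, drawn as `CC(=O)[CH:1]=[N+:6]=[N-:3].C/[CH:4]=[CH:7]/C1CCC1>>CC(=O)[C@H:1]1[N:6]=[N:3][C@H:7](C2CCC2)[C@H:4]1C`, is a path on which C1-C4 and N3-C7 form. The other kind is a matter of configuration. Path 3 makes the same two bonds as path 4 and ends in `CC(=O)[C@@H:1]1[N:6]=[N:3][C@@H:4](C)[C@@H:7]1C1CCC1`, and path 2 makes the same two bonds as path 1 and ends in `CC(=O)[C@@H:1]1[N:6]=[N:3][C@H:7](C2CCC2)[C@H:4]1C`. Within each of these pairs, the two products differ in the configuration drawn at C1. On all four paths, C1-N6 drops to a single bond, and the double bond between C4 and C7 drops to a single bond as well.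

So we have some open questions. How far has each new bond come at its saddle point? Does one new bond run in front of its partner? How high is each barrier? What goes along with the barrier among these four paths?

We need a yardstick for bonds and atoms: the charges are IAO charges and the bond orders are of Wiberg's kind, in the IAO basis, at B3LYP-D3(BJ)/def2-SVP. At each transition state the reacting atoms form a ring of five atoms, and the carbonyl group on C1 is s-trans.

We begin with path 4. Here C1-C7 has made 35% of its change in bond order at the transition state of path 4, and N3-C4 has made 36% of its change in bond order. Comparing the two bonds, at the transition state of path 4, N3-C4 and C1-C7 are about equally far along. Path 1 gets the same treatment. There C1-C4 has made 36% of its change in bond order at the transition state of path 1, and N3-C7 has made 36% of its change in bond order. Comparing its pair, at the transition state of path 1, C1-C4 and N3-C7 are about equally far along. Now path 3, where C1-C7 has made 36% of its change in bond order at the transition state of path 3, and N3-C4 has made 37% of its change in bond order. For this pair, N3-C4 and C1-C7 are about equally far along at the transition state of path 3. Then path 2, where C1-C4 has made 36% of its change in bond order at the transition state of path 2, and N3-C7 has made 35% of its change in bond order. For this pair too, at the transition state of path 2, C1-C4 and N3-C7 are about equally far along. Placing the saddle points along their paths, the transition state is early in all four paths.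

The two outer atoms of the three-atom chain deserve a look as well. Path 4 has C1 with a charge of -0.17 e at the transition state of path 4 and N3 with a charge of -0.08 e. Path 1 has C1 with a charge of -0.17 e at the transition state of path 1 and N3 with a charge of -0.08 e. Path 3 has C1 with a charge of -0.18 e at the transition state of path 3 and N3 with a charge of -0.08 e. Path 2 has C1 with a charge of -0.17 e at the transition state of path 2 and N3 with a charge of -0.08 e.

Now for the heights. First the convention for the board: unless the sentence names something else, read every energy as electronic energy at ωB97M-V/def2-TZVP on geometries from B3LYP-D3(BJ)/def2-SVP in the gas phase and every barrier as measured from the separated molecules. The calculation gives a 19.2 kcal/mol barrier in electronic energy above the separated molecules at ωB97M-V/def2-TZVP//B3LYP-D3(BJ)/def2-SVP in the gas phase on path 4. Next to it we write a 20.5 kcal/mol barrier in electronic energy above the separated molecules at ωB97M-V/def2-TZVP//B3LYP-D3(BJ)/def2-SVP in the gas phase on path 1. Then comes a 21.1 kcal/mol barrier in electronic energy above the separated molecules at ωB97M-V/def2-TZVP//B3LYP-D3(BJ)/def2-SVP in the gas phase on path 3. The fourth entry is a 19.9 kcal/mol barrier in electronic energy above the separated molecules at ωB97M-V/def2-TZVP//B3LYP-D3(BJ)/def2-SVP in the gas phase on path 2.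

Let us set the entries side by side, beginning with paths 4 and 2: the barrier in electronic energy above the separated molecules at ωB97M-V/def2-TZVP//B3LYP-D3(BJ)/def2-SVP in the gas phase of path 4 and that of path 2 lie 0.7 kcal/mol apart, which counts as about the same. On that pair, path 4 and path 2 lie too close to name a winner. Now path 1 goes beside path 4. From path 1 to path 4 the barrier in electronic energy above the separated molecules at ωB97M-V/def2-TZVP//B3LYP-D3(BJ)/def2-SVP in the gas phase goes down by 1.3 kcal/mol, from 20.5 kcal/mol to 19.2 kcal/mol. Path 3 goes there next. From path 3 to path 4 the barrier in electronic energy above the separated molecules at ωB97M-V/def2-TZVP//B3LYP-D3(BJ)/def2-SVP in the gas phase goes down by 1.9 kcal/mol, from 21.1 kcal/mol to 19.2 kcal/mol. Paths 3 and 1 make different bonds, and the barrier in electronic energy above the separated molecules at ωB97M-V/def2-TZVP//B3LYP-D3(BJ)/def2-SVP in the gas phase on path 3, 21.1 kcal/mol, and that on path 1, 20.5 kcal/mol, are about the same. The series as a whole shows a range of 1.9 kcal/mol between the lowest and the highest value of the barrier in electronic energy above the separated molecules at ωB97M-V/def2-TZVP//B3LYP-D3(BJ)/def2-SVP in the gas phase in the series.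

That leaves the products, the four rings we drew at the start. In rising order of the reaction energy in electronic energy between the separate, relaxed molecules of the two sides at ωB97M-V/def2-TZVP//B3LYP-D3(BJ)/def2-SVP in the gas phase: path 4, -34.2 kcal/mol, and path 2, -33.6 kcal/mol, about the same; path 3, -31.8 kcal/mol, and path 1, -31.0 kcal/mol, about the same. Does the reaction energy go along with the barrier here?

Among the four paths, in every pair that differs in both, the lower barrier in electronic energy above the separated molecules at ωB97M-V/def2-TZVP//B3LYP-D3(BJ)/def2-SVP in the gas phase goes with the lower reaction energy between the separate, relaxed molecules of the two sides.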